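`c1ccc(O[C:6](/[CH:4]=[CH:8]\[CH:5]=[CH2:7])=[CH2:3])cc1>>c1ccc(O[C:6]2=[CH:4][CH:8]=[CH:5][CH2:7][CH2:3]2)cc1`

`c1ccc(C[C:6](/[CH:4]=[CH:8]\[CH:5]=[CH2:7])=[CH2:3])cc1>>c1ccc(C[C:6]2=[CH:4][CH:8]=[CH:5][CH2:7][CH2:3]2)cc1`

The pair shown is made of two reactions of a single class: from left to right as drawn, a 6 pi electrocyclic ring closure each time.

Common to the phenoxy member and the benzyl member is an open chain of six carbon atoms, running C3, C6, C4, C8, C5, C7, with double and single bonds in alternation and methylene ends at C3 and C7. That chain, with its one substituent on C6, is the left-hand side of each reaction. The right-hand side of each is a six-membered carbon ring bearing that same substituent. The bonds that differ between the two sides are the same in both reactions. C7-C3 forms, a new bond that joins the two ends of the chain and closes the ring. C6-C3, C8-C4 and C7-C5 each drop to a single bond. C4-C6 and C5-C8 each rise to a double bond. The one group that is changed is the substituent on C6: the phenoxy member carries a phenyl ring joined through oxygen, and the benzyl member a phenyl ring joined through a methylene carbon. On both sides of each reaction that group stands directly on C6, an atom whose bonds change, and C6 is next to C3, one end of the new bond.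

Lower means further towards the negative; at 1.0 kcal/mol or less apart, two reaction energies are too close to call; the level B3LYP-D3(BJ)/def2-SVP and electronic energy are common to the four reaction energies; for both members the reaction energy is taken between the reactant and the product, each at its lowest located minimum, right-hand side less left-hand side; the structures of reactants and products were optimised once, in the gas phase, and both media use them.

The phenoxy member's reaction energy in the gas phase amounts to -19.0 kcal/mol, the benzyl member's to -21.4 kcal/mol; the difference comes to 2.4 kcal/mol, and the lower value belongs to the benzyl member.

In a conductor-like polarizable continuum model of toluene the reaction energy of the phenoxy member is -18.9 kcal/mol and that of the benzyl member -21.2 kcal/mol: a difference of 2.3 kcal/mol, and the benzyl member lies lower.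

Run the benzyl member's reaction forwards and the phenoxy member's backwards, on paper: the energy of that exchange is the benzyl member's reaction energy less the phenoxy member's.

On going from the gas phase to the conductor-like model of toluene the reaction energy of the phenoxy member shifts by +0.1 kcal/mol, the one of the benzyl member by +0.2 kcal/mol; the difference was -2.4 kcal/mol and becomes -2.3 kcal/mol: a change of 0.1 kcal/mol.

Within the class (108 counted pairs from 88 reactions), by size, reaction energies shift by 0.2 kcal/mol in the median and differences change by 0.1 kcal/mol; eight in ten differences change by no more than 0.3 kcal/mol; 81 pairs can be ranked in the gas phase, and in the conductor-like model of toluene the ranking is unchanged in 77, reversed in none and lost, as too close, in 4; that count includes this pair.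

On a further pair from this class, the difference in the gas phase is kept as the estimate in the conductor-like model of toluene, with 0.3 kcal/mol either way covering eight cases out of ten; of the 81 ranked pairs the ranking survives in 77; one reaction energy alone shifts by 0.2 kcal/mol in the median, at least double the 0.1 kcal/mol of a difference; what is measured is the change of medium, not the error of the continuum model.

Held against that rule, this pair's difference changes by 0.1 kcal/mol, within the rule's 0.3 kcal/mol; in the gas phase as in the conductor-like model of toluene, the lower reaction energy belongs to the benzyl member.

How often such an estimate holds was counted on some computed cases of the class; for further cases it may hold less often.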